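The forecaster saw the drawn structures, the bonds that change, the level and the medium, and no number of the calculation. The reaction is `[H]/[N:3]=[C:8](\O)[C:9]#[CH:1].[H][H]>>O[C:8](=[C:9]=[CH2:1])[NH2:3]`. Partner A is `[H][H]`, which bears Ha and Hb, and partner B is `[H]/[N:3]=[C:8](\O)[C:9]#[CH:1]`, which bears C1, N3, C8 and C9. In partner B the atoms N3, C8, C9 and C1 make up a chain of four, with N3 doubly bonded to C8, a hydroxyl group on C8, and a triple bond between C9 and C1. The product carries one new hydrogen atom at each end of that chain. C1-Hb forms, N3-Ha forms, and Ha-Hb breaks. In the drawings C8-N3 drops to a single bond, C8-C9 rises to a double bond, and the triple bond of C9 and C1 becomes a double bond, which leaves two cumulated double bonds at C9. The reacting atoms form a ring of six atoms at the transition state.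

The forecaster pictured a single cyclic delivery of both hydrogen atoms to the two ends of the chain. It reasoned that the barrier should be high, since the strong bond of the small molecule would have to stretch before the new bonds could pay anything back. The forecaster thought that the nitrogen end and the hydroxyl group would polarise the chain, so that Hb would move like a hydride toward C1 and Ha like a proton toward N3. That polarisation was expected to take something off the barrier of a pure hydrocarbon analogue. The forecaster judged that hydrogen transfers of this cyclic kind should have compact saddle points, and it concluded that the transition state would be central even though it thought the reaction to be strongly exothermic. The forming bond to carbon was expected to be the longer of the two new bonds. The forming bond to nitrogen was expected to be shorter, because the forecaster thought the proton-like hydrogen would be closer to its destination.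

The geometry comes before the energy. At the optimised saddle point the carbon end shows C1-Hb measuring 1.62 Å at the transition state, against C1-Hb measuring 1.10 Å at the product end of the path. The blind forecast of 1.52 Å for C1-Hb at the transition state was 0.10 Å too short, which counts as a hit. The nitrogen end has N3-Ha measuring 1.49 Å, and here the forecast of 1.35 Å for N3-Ha was 0.14 Å too short, which counts as a hit. The bond between the two hydrogen atoms starts with Ha-Hb measuring 0.76 Å at the reactant end of the path and stands in the saddle point with Ha-Hb measuring 0.93 Å at the transition state. The structure has a single imaginary frequency of 1064i cm-1.

The height of the saddle point is the next question, and a convention is needed for it: unless something else is named, an energy here is an electronic energy at B3LYP-D3(BJ)/def2-SVP in the gas phase, and a barrier is counted from the separated molecules. Splitting the energy between the two molecules, the calculation finds that the 8.4 kcal/mol of electronic energy to distort partner A, the 27.6 kcal/mol of electronic energy to distort partner B and the electronic interaction energy of -6.9 kcal/mol between them add up to the barrier of 29.1 kcal/mol in electronic energy above the separated molecules at B3LYP-D3(BJ)/def2-SVP in the gas phase. On the height, the blind forecast of 36.0 kcal/mol for the barrier in electronic energy above the separated molecules at B3LYP-D3(BJ)/def2-SVP in the gas phase was 6.9 kcal/mol too high.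

What remains is how far the bonds have come; by bond order is meant the Wiberg bond order in the IAO basis, by charge the IAO charge. For the two new bonds, the bond order of C1-Hb at the transition state, 0.31, and that of N3-Ha, 0.32, are about the same. The breaking bond keeps a bond order of 0.55 for Ha-Hb at the transition state. On average the three forming and breaking bonds stand at 37% of their change in bond order. Concerning the place of the saddle point on the path, the blind forecast that the transition state would be central does not hold: this is an early transition state. B3LYP-D3(BJ)/def2-SVP puts this step's barrier too low: on the same geometries ωB97M-V/def2-TZVP gives 36.7 kcal/mol.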